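How high is the barrier when the cyclohexane ring in this molecule leaves its chair? Here is the molecule: `C(C(=O)[CH2:6][C@H:7]1[CH2:3][CH2:2][C@H:8]([NH2:1])[CH2:4][CH2:5]1)N1C([C@H](CCCC1)NS(Cc1ccccc1)(=O)=O)=O`. The step is a cyclohexane ring passing out of its chair. Start and end share one drawing, with every bond kept. The ring atoms run C8-C2-C3-C7-C5-C4, and C8 and C7 sit opposite each other. From C7 the methylene C6 leads to a ketone and on to the nitrogen of a cyclic amide, which carries a benzyl sulfonamide further round. N1 on C8 is equatorial and C6 on C7 is equatorial in the starting chair. The source of the energies and coordinates is OrbMol v2 (a neural network potential).

The forecaster, working from the drawing alone, saw no axial crowding that the ring could shed by leaving the chair, and so gave the motion no help from steric release. The barrier was therefore placed near that of the bare ring, with the main charge being the torsional cost of forcing four or five ring atoms towards a plane and eclipsing bonds around C2-C3 or C4-C5. The amino group on C8 was judged to add almost nothing, and the longer chain only a little, as gauche contacts around C7 change while its flexible methylene link lets it swing away. For the end of the step, the forecaster placed the pair in roomy pseudo-equatorial sites on the outer positions, which put the energy gap near that of the parent ring, with perhaps a small penalty from the branched chain. A contact between the freed amine and the ketone or sulfonyl group was considered, but the rigid ring geometry made it hard to reach and the chair had partial access to the same contact, so no real net stabilisation was expected.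

For your notes, here is what the run found. A chair stands at the start and a twist-boat at the end. The step ends short of the inverted chair, which was left out. The ring's puckering amplitude reads 0.60 Å in the transition state, against 0.58 Å in the chair and 0.79 Å in the twist-boat. Values are gas-phase electronic energy, counted from the starting minimum. The calculation puts the step at a barrier of 12.0 kcal/mol. The path was followed from a single initial conformer. The guess for the barrier, 10.9 kcal/mol, was 1.1 kcal/mol too low. The step ends 7.1 kcal/mol above its start, leaving a return barrier of 4.9 kcal/mol. The potential was trained to match ωB97M-V with def2-TZVPD. The guess for end minus start, 6.0 kcal/mol, ended up 1.1 kcal/mol too low.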